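Start with me at the reactant end of the path, where every bond is still as the drawing has it. Here is the step you are going to follow: `[CH2:8]=[N+:4]=[N-:2].C[C:5]#[C:6]c1ccccc1>>C[C:5]1=[C:6](c2ccccc2)[N:2]=[N:4][CH2:8]1`. Take the left side of the arrow first. What do you see in the first partner? A chain of three atoms, C8, N4 and N2, with a positive formal charge on N4 and a negative formal charge on N2. And in the second partner? A carbon-carbon triple bond between C5 and C6, with a methyl group on C5 and a phenyl ring on C6.

As drawn, from left to right, this step is a 1,3-dipolar cycloaddition of a diazo compound to an alkyne.

Now go to the right side of the arrow and compare it atom by atom. What is new there? C8 is joined to C5 and N2 is joined to C6, so a ring of five atoms closes: C5, C6, N2, N4 and C8. Two bonds form, then, C8-C5 and N2-C6. C8-N4 drops to a single bond. Between C5 and C6 you now find a double bond, and the methyl group and the phenyl ring stay where they were, on C5 and C6.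

Two conventions come next. Energies are given in electronic energy at B3LYP-D3(BJ)/def2-SVP in the gas phase and a barrier is counted from the complex of the two partners, unless something else is named. In the same way, by bond order is meant the Wiberg bond order in the IAO basis.

Where does the transition state lie? The transition state lies at 27% of the stretch of the path in which the bonds change. Look there at the pair C8 and C5 and at the pair N2 and C6. The point at 27% of the stretch of the path in which the bonds change has an electronic energy at B3LYP-D3(BJ)/def2-SVP in the gas phase of 20.9 kcal/mol above the complex of the two partners, with 2.18 Å for C8-C5 (bond order 0.34), 2.47 Å for N2-C6 (0.20).

How high is that climb? The calculation puts it at a 20.9 kcal/mol barrier above the complex of the two partners, in electronic energy at B3LYP-D3(BJ)/def2-SVP in the gas phase, with a 23.2 kcal/mol barrier above the complex of the two partners, in electronic energy at ωB97M-V/def2-TZVP//B3LYP-D3(BJ)/def2-SVP in the gas phase beside it.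

How much of their change in bond order have the two forming bonds made at the transition state? The two forming bonds have made 26% of their change in bond order at the transition state, on average: by that measure (under 40% early, over 60% late) it is early; where it lies on the way, in per cent of the stretch, is another measure.

Now the question of sequence: do C8-C5 and N2-C6 change together, or one after the other? Along the path C8-C5 changes before N2-C6. Where does each of the two reach the middle of its change? C8-C5 is half changed at 37% of the stretch of the path in which the bonds change, and N2-C6 is half changed at 59% of that stretch. Along the path the bonds change in one stage.

Stay with the atoms C8, C5, N2 and C6 for a final look. The point at 99% of the stretch of the path in which the bonds change has an electronic energy at B3LYP-D3(BJ)/def2-SVP in the gas phase of 32.8 kcal/mol below the complex of the two partners, with 1.51 Å for C8-C5 (bond order 1.01), 1.55 Å for N2-C6 (0.98). At 99% of that stretch the path is not yet at its end: the energy there lies 15.0 kcal/mol above the minimum at the product end of the path. The step has a -47.8 kcal/mol reaction energy between the minima at the two ends of the path, in electronic energy at B3LYP-D3(BJ)/def2-SVP in the gas phase.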